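`CC(C)(C)[C:5]1=[CH:10][C@@H:3]2[O:2][C:4](=O)[C@@:11]1(Cl)[CH:9]=[CH:8]2>>O=[C:4]=[O:2].CC(C)(C)[c:5]1[c:11](Cl)[cH:9][cH:8][cH:3][cH:10]1`

`CS[C:5]1=[CH:10][C@@H:3]2[O:2][C:4](=O)[C@@:11]1(Cl)[CH:9]=[CH:8]2>>O=[C:4]=[O:2].CS[c:5]1[c:11](Cl)[cH:9][cH:8][cH:3][cH:10]1`

Read from left to right, both reactions drawn here are of one class: each is a retro-Diels-Alder loss of carbon dioxide from the bicyclic adduct of a 2-pyrone and an alkyne.

Same in the tert-butyl member and the methylthio member: the starting molecule is a bicyclic lactone whose rings are all six-membered. Its bridgeheads are C3 and C11, and three two-atom bridges join them. C5-C10 is drawn double, C8-C9 is drawn double as well, and O2-C4 is the lactone link, with O2 on C3, C4 on C11 and a carbonyl oxygen on C4. Chlorine sits on C11. No bond forms as drawn. Two bonds break in the same step: C11-C4 and C3-O2. O2-C4 rises to a double bond and departs with the carbonyl oxygen as carbon dioxide. The six carbons C3, C10, C5, C11, C9 and C8 remain as a benzene ring.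

One thing is changed, the group on C5: a tert-butyl group in the tert-butyl member, a methylthio group, attached through sulfur, in the methylthio member. C5 is an end of neither breaking bond. It is bonded directly to C11, an end of C11-C4, and lies two bonds from C3, an end of C3-O2. Each member gives carbon dioxide plus a chlorobenzene with its group on the ring carbon next to chlorine.

The barriers are given at B3LYP-D3(BJ)/def2-SVP, in the gas phase, all of them; a gap is called only where it is larger than 1.0 kcal/mol; the zero of both barriers is the reactant at its lowest located minimum; one set of geometries, from B3LYP-D3(BJ)/def2-SVP, serves both kinds of energy, and the harmonic frequencies come from there too; for the free energies every molecule counts as an ideal gas at 1 atm and 298.15 K.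

In electronic energy, the tert-butyl member has a barrier of 13.6 kcal/mol and the methylthio member one of 12.6 kcal/mol: the two lie 1.0 kcal/mol apart, too close to call.

For the tert-butyl member the barrier in free energy is 11.9 kcal/mol, for the methylthio member it is 10.8 kcal/mol, a gap of 1.1 kcal/mol with the methylthio member as the lower.

From electronic energy to free energy the tert-butyl member's barrier moves by -1.7 kcal/mol and the methylthio member's by -1.8 kcal/mol; the methylthio member's barrier less the tert-butyl member's makes a gap of -1.0 kcal/mol before the change and of -1.1 kcal/mol after, a move of 0.1 kcal/mol.

With 329 pairs of 247 reactions of this class counted, a barrier's move has a median size of 1.9 kcal/mol, a gap's move one of 0.2 kcal/mol, and eight of ten gaps move by no more than 0.4 kcal/mol; the order that is called in electronic energy, in 129 pairs, stands in free energy in 103, is turned round in none and is too close to call in 26; this pair is one of those counted.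

When a further pair of the class is taken up, the gap in electronic energy carries over to free energy as it is, within 0.4 kcal/mol in eight cases of ten; a barrier by itself moves by 1.9 kcal/mol in the median, at least twice as far as a gap (0.2 kcal/mol); what is counted is what the change of the kind of energy does to a pair's gap, not the error of the harmonic treatment.

The gap of this pair moves by 0.1 kcal/mol, which lies within the 0.4 kcal/mol that covers eight cases of ten; and an order that cannot be called in electronic energy is called in free energy: the lower barrier is the methylthio member's.

How often such an estimate holds was counted on some computed cases of the class; for further cases it may hold less often.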